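What can be read off the drawings before any number is brought in? The reaction as drawn is `C/[N+:7]([CH2-:8])=[CH:4]/[C:5](C)=O.C[CH:3]=[CH2:9]>>C[N:7]1[CH2:8][CH2:9][C@@H:3](C)[C@H:4]1[C:5](C)=O`. The alkene `[CH2:9]=[CH:3]C` carries a methyl group on C3, and C9 is its bare end. In `[CH2-:8]/[N+:7](C)=[CH:4]\[C:5](C)=O` an acetyl group sits on C4, C4 is double-bonded to N7, and N7 also holds the methylene end C8. The drawing puts the formal positive charge on N7 and the formal negative charge on C8. The second dipole, `[CH2-:8]/[N+:7](C)=[CH:4]\C`, has a methyl group on C4 in place of the acetyl group, and nothing else differs. These are the acetyl member and the methyl member. The varied group therefore stands directly on an atom that gains a bond: C4-C3 forms, and C8-C9 forms in the same step. The drawn product has a ring of five atoms.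

What should this one change do to the barrier? The forecaster reasoned that the acetyl group would delocalize the negative charge of the dipole. It reasoned that this would lower the highest occupied orbital of the dipole. The dipole should then be less nucleophilic toward an alkene that offers no strong acceptor. The methyl group was thought to keep the dipole highly reactive. The forecaster expected the methyl member to have the lower barrier, and it guessed a definite size for the gap between the two.

The level is ωB97M-V/def2-TZVP//B3LYP-D3(BJ)/def2-SVP in the gas phase, the energies are given in electronic energy and a barrier is counted from the separated molecules, unless something else is named. The blind forecast that the methyl member would have the lower barrier holds: the barrier in electronic energy above the separated molecules at ωB97M-V/def2-TZVP//B3LYP-D3(BJ)/def2-SVP in the gas phase for the methyl member, 3.1 kcal/mol, is lower than that for the acetyl member, 6.0 kcal/mol. Between the two members, the barrier in electronic energy above the separated molecules at ωB97M-V/def2-TZVP//B3LYP-D3(BJ)/def2-SVP in the gas phase of the methyl member lies 2.9 kcal/mol below that of the acetyl member. The blind forecast of 3.0 kcal/mol for the gap by which the methyl member would lie below the other, both barriers taken in electronic energy above the separated molecules at ωB97M-V/def2-TZVP//B3LYP-D3(BJ)/def2-SVP in the gas phase, came out 0.1 kcal/mol too large, which counts as a hit. Is that gap there with the method that made the geometries? The barrier in electronic energy above the separated molecules at B3LYP-D3(BJ)/def2-SVP in the gas phase for the acetyl member, 0.9 kcal/mol, and that for the methyl member, -0.1 kcal/mol, are about the same.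

What has to be known next is how each transition state is built. The bond orders are of Wiberg's kind, in the IAO basis and the charges are IAO charges, at B3LYP-D3(BJ)/def2-SVP. The transition state is early in both members. Start at C4, where the group was changed: how does C4-C3 stand against C8-C9 in each member? At the transition state of the acetyl member, C8-C9 is further along than C4-C3, and at the transition state of the methyl member, C8-C9 and C4-C3 are about equally far along. How evenly do the two bonds change, then? The synchronicity at the transition state of the methyl member, 0.98, is larger than that at the transition state of the acetyl member, 0.67. And how far have they come on average? The mean share of their change in bond order that the two forming bonds have made at the transition state of the acetyl member, 30%, and that at the transition state of the methyl member, 26%, are about the same.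

Where does the step end? The reaction energy in electronic energy between the separate, relaxed molecules of the two sides at ωB97M-V/def2-TZVP//B3LYP-D3(BJ)/def2-SVP in the gas phase for the methyl member, -70.3 kcal/mol, is lower than that for the acetyl member, -56.1 kcal/mol.

That leaves the charges on the four carbons that react. Take the two ends of C4-C3: the charge on C4 at the transition state of the methyl member, -0.13 e, is more positive than that at the transition state of the acetyl member, -0.20 e, and the charge on C3 at the transition state of the methyl member, -0.16 e, is more negative than that at the transition state of the acetyl member, -0.12 e. Then the bare alkene end: the charge on C9 at the transition state of the acetyl member, -0.30 e, is more positive than that at the transition state of the methyl member, -0.33 e. The remaining atom is the methylene end of the dipole: the charge on C8 at the transition state of the acetyl member, -0.18 e, is more positive than that at the transition state of the methyl member, -0.30 e.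

Does the charge on C8 at the transition state go along with the barrier here?

In this pair the lower barrier in electronic energy above the separated molecules at ωB97M-V/def2-TZVP//B3LYP-D3(BJ)/def2-SVP in the gas phase goes with the more negative charge on C8 at the transition state.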